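On seeing `C[C:4]1=[CH:1][CH:6](O)[C:7](=O)C1` next to `C[C:4]1(/[CH:1]=[CH:6]/O)C[C:7]1=O`, the forecaster thought of a carbon group sliding along three atoms. The carbonyl carbon C7 leaves C6, the ring carbon that bears the hydroxyl group. It arrives at C4, the ring carbon that bears the methyl group. In the labelled drawing, `C[C:4]1=[CH:1][CH:6](O)[C:7](=O)C1>>C[C:4]1(/[CH:1]=[CH:6]/O)C[C:7]1=O`, C6-C7 breaks and C7-C4 forms. The five-membered ring becomes a three-membered ring that carries the ketone, with a hydroxy-substituted alkene as its side chain.

How high would the barrier be? The forecaster reasoned that a carbon-carbon single bond would be given up with poor repayment at the saddle point. It reasoned that the overlap in such a shift should be poor, since C7 would have to bridge C6 and C4 across long gaps. The methyl and hydroxyl groups were expected to help only slightly. The forecaster concluded that the barrier should lie above those of ordinary pericyclic shifts.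

What would the saddle point look like? The forecaster judged the three-membered ketone to be costly and expected the step to be endothermic. It inferred that the transition state should look like the product and would be late. It pictured C6-C7 as already stretched, and it expected C7 to sit almost evenly between C6 and C4.

The geometry comes before any energy. The reacting atoms form a ring of four atoms at the saddle point, and the calculation gives a single imaginary frequency of 711i cm-1 there. For the new bond it gives a C7-C4 distance of 1.84 Å at the transition state, which becomes a C7-C4 distance of 1.48 Å at the product end of the path. On this length, the blind forecast of 2.10 Å for C7-C4 at the transition state came out 0.26 Å too long.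

What of the bond that is given up? It starts from a C6-C7 distance of 1.54 Å at the reactant end of the path, and the calculation then finds a C6-C7 distance of 2.41 Å at the transition state. On this length, the forecast of 2.15 Å for C6-C7 came out 0.26 Å too short.

How far has each bond come? A word on the measures is needed: the bond orders are of Wiberg's kind, in the IAO basis and the charges are IAO charges, at B3LYP-D3(BJ)/def2-SVP. By that count C6-C7 has covered 79% of the way to its product bond order at the transition state, while C7-C4 has covered 49% of the way to its product bond order. The calculation also finds that the two forming and breaking bonds have made 64% of their change in bond order on average, with a synchronicity of 0.77 at the transition state. As for the motion across the saddle point, C7-C4 makes up 75% of the stretching of the two forming and breaking bonds in the imaginary mode. On the position of the saddle point, the blind forecast that the transition state would be late holds: the transition state is late.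

What remains is the energy. The convention is this: barriers are counted from the minimum at the reactant end of the path; unless something else is named they are given in electronic energy, in the gas phase, at M06-2X/def2-TZVP//B3LYP-D3(BJ)/def2-SVP. Between the two ends the calculation gives a 37.2 kcal/mol reaction energy in electronic energy between the minima at the two ends of the path at M06-2X/def2-TZVP//B3LYP-D3(BJ)/def2-SVP in the gas phase. For the climb, with the saddle point and the minima on both sides kept as optimised at B3LYP-D3(BJ)/def2-SVP, the barrier in electronic energy above the minimum at the reactant end of the path in the gas phase comes to 67.5 kcal/mol at B3LYP-D3(BJ)/def2-SVP, 73.1 kcal/mol at ωB97M-V/def2-TZVP and 70.5 kcal/mol at M06-2X/def2-TZVP. On the barrier, the blind forecast of 58.0 kcal/mol for the barrier in electronic energy above the minimum at the reactant end of the path at M06-2X/def2-TZVP//B3LYP-D3(BJ)/def2-SVP in the gas phase came out 12.5 kcal/mol too low.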